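The bonds that have to be broken in `C[Si](C)(C)C[C:7]1=[C:1](C#N)[C@@H:4]2O[C@H:2]1[CH:5]=[CH:6]2>>C[Si](C)(C)C[C:7]#[C:1]C#N.o1[cH:4][cH:6][cH:5][cH:2]1` are C4-C1 and C2-C7. The four other bonds that change, C4-C6, C5-C2, C7-C1 and C6-C5, link atoms already joined in the reactant, so what has to be made there is bond order alone. The step drawn here, read from left to right, is a retro-Diels-Alder loss of an alkyne from a 7-oxanorbornadiene to a furan.

The reactant `C[Si](C)(C)C[C:7]1=[C:1](C#N)[C@H:4]2[CH:6]=[CH:5][C@@H:2]1O2` is a bicycle. Its six-membered carbon ring runs through C4, C1, C7, C2, C5 and C6, and one oxygen atom bridges C4 and C2 across that ring. C4 and C2 are the bridgeheads: each carries one hydrogen, one bond to the oxygen and two bonds to carbon. Two carbon bridges connect them. One is the double bond between C5 and C6, whose two atoms each bear one hydrogen. The other is the double bond between C1 and C7, whose two atoms bear no hydrogen and carry the substituents of the molecule. C1 bears the cyano group. C7 bears the trimethylsilylmethyl group, a methylene joined to a silicon atom with three methyl groups. The bridgehead C4 therefore stands next to the carbon with the cyano group, and the bridgehead C2 stands next to the carbon with the methylene.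

As C4-C1 and C2-C7 break, the substituted carbon bridge leaves as the alkyne `C[Si](C)(C)C[C:7]#[C:1]C#N`. In this molecule C7-C1 rises to a triple bond, with the cyano group still on C1 and the methylene still on C7. The remaining five ring atoms are the oxygen, C4, C6, C5 and C2, and they make up the furan `[cH:5]1[cH:6][cH:4]o[cH:2]1`, which carries four hydrogens and no substituent. The oxygen stays bonded to both C4 and C2. C4-C6 rises to a double bond, C5-C2 rises to a double bond, and C6-C5 drops to a single bond. One molecule thus goes over into two, and the cyano group and the silicon centre stay intact in the alkyne.

Energies are electronic, at B3LYP-D3(BJ)/def2-SVP in the gas phase, counted from the minimum at the reactant end of the path; how far a bond has come means the share made of its change in Wiberg bond order between the path's two ends. 33.0 kcal/mol is the barrier, +6.9 kcal/mol the reaction energy. The saddle point in numbers: C4-C1 2.27 Å (bond order 0.31) and C2-C7 2.03 Å (bond order 0.45). There the two breaking bonds have come 60% of their way on the mean; in its class, 90 steps computed alike, the median is 60% and eight of ten lie between 59% and 62%: this step lies at that median. Of these steps the half with a reaction energy of +11.2 kcal/mol or under has its saddle points at a median of 60%, the other half at 61%: within a point of each other: in this class the two halves do not part; this step is of the less uphill half. Over 87 classes computed alike the classes' saddle points lie at a median of 27% in the most downhill third of the classes, by their median reaction energies (-107.9 kcal/mol to -31.5 kcal/mol), of 39% in the middle third and of 51% in the third at the uphill end (-9.5 kcal/mol to +39.7 kcal/mol); this step's class, at +11.2 kcal/mol, stands in the last third; for related steps textbooks know this direction, the more downhill the earlier the saddle point, as the Hammond postulate. Within 2 points of the median of this step's class: there lie eight of ten or more of its steps, and so much a next step of the class has to allow for. With the geometries unchanged, a better level, ωB97M-V/def2-TZVP, gives this step a barrier of 40.2 kcal/mol and a reaction energy of +12.4 kcal/mol. At ωB97M-V/def2-TZVP the median reaction energy for this step's class would be about +14 kcal/mol in place of +11.2 kcal/mol.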